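`CS[C:5](=[S:2])[O:4][CH2:3][CH2:6]c1ccncc1`

Six reacting atoms make up the ring in which the bonds change, namely H6, C6, C3, O4, C5 and S2, and the step is drawn as `CS[C:5](=[S:2])[O:4][CH2:3][CH2:6]c1ccncc1>>CS[C:5]([SH:2])=[O:4].c1cc([CH:6]=[CH2:3])ccn1`. As drawn, from left to right, this step is a Chugaev elimination. Notes for later, left side: `CS[C:5](=[S:2])[O:4][CH2:3][CH2:6]c1ccncc1` is a xanthate ester, a single molecule. C5 is its thiocarbonyl carbon and S2 the sulfur on it. The methylthio group sits on C5 as well. O4 is the ester oxygen, and it links C5 to the methylene carbon C3. C6 is the next carbon along the chain. It holds H6 and the pyridine ring, joined at the ring carbon opposite the nitrogen. Right side: two molecules. `CS[C:5](=[O:4])[SH:2]` is a methyl dithiocarbonate with a free thiol group, where O4 is now the carbonyl oxygen on C5 and S2 bears the former H6. `[CH2:3]=[CH:6]c1ccncc1` is a vinylpyridine, its alkene made of C6 and C3, with the ring on C6. H6-S2 forms, while H6-C6 breaks and C3-O4 breaks. C6-C3 rises to a double bond, O4-C5 rises to a double bond, and C5-S2 drops to a single bond. Both reaction energies are taken between the separate, relaxed molecules of the two sides, the reactant side's energy being taken off the product side's; in this class one molecule becomes two; everything here is at B3LYP-D3(BJ)/def2-SVP in the gas phase, the geometries and harmonic frequencies too; free energies are for ideal gases at 298.15 K, each species at 1 atm. In electronic energy the reaction energy is 12.2 kcal/mol, in free energy -5.3 kcal/mol: this step's correction comes to -17.5 kcal/mol. The entropy term alone comes to -13.2 kcal/mol: two molecules move and turn freely where one did, and what was vibration is now free motion; zero-point energy and thermal enthalpy make up the other -4.3 kcal/mol of the correction. Over all 8,144 computed steps in which one molecule becomes two, whatever their class, none larger than 24 non-hydrogen atoms, the corrections have their median at -15.1 kcal/mol; -17.1 kcal/mol to -13.3 kcal/mol holds four in five; so a step of no known class is estimated by its electronic reaction energy less 15.1 kcal/mol, with 2.0 kcal/mol as the margin. That margin comes from the steps counted, most of which lose a small molecule, and does not hold for every class: many steps that split a molecule take off about 18 kcal/mol. In this one class 152 steps are counted: median correction -18.1 kcal/mol, four fifths of them between -19.3 kcal/mol and -17.2 kcal/mol; this step's own correction lies inside that range. The reaction energy in free energy of a further step of this class is estimated by its electronic reaction energy less 18.1 kcal/mol, the margin being 1.2 kcal/mol, that range's farthest reach from its median; the margins told here describe the correction's spread, not the reaction energy's accuracy. On this step, by the count of molecules alone, 12.2 kcal/mol less 15.1 kcal/mol gives -2.9 kcal/mol, 2.4 kcal/mol from the computed -5.3 kcal/mol: outside the count's margin of 2.0 kcal/mol. The class's rule on this step: 12.2 kcal/mol less 18.1 kcal/mol gives -5.9 kcal/mol, 0.6 kcal/mol from the computed -5.3 kcal/mol, inside the class's margin of 1.2 kcal/mol; here the class's rule comes nearer.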